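`CC(C)[S@:7](=[O:8])[S:6][CH2:3]CC#N`

Look at the groups first. S7 carries an isopropyl group and the doubly bonded oxygen O8, and it is joined to S6. S6 is joined to C3, which bears the hydrogen H3 and a cyanomethyl group. The step as drawn is `CC(C)[S@:7](=[O:8])[S:6][CH2:3]CC#N>>CC(C)[S:7][OH:8].N#CC[CH:3]=[S:6]`. H3-O8 forms, while C3-H3 and S6-S7 break. C3-S6 rises to a double bond and S7-O8 drops to a single bond.

The step drawn here, read from left to right, is a syn elimination of a thiosulfinate over five centres, giving a thiocarbonyl compound and a sulfenic acid.

The forecaster reasoned that a sulfur-sulfur bond was being severed where a sulfoxide elimination would sever a carbon-sulfur bond. It reasoned that this weaker, longer bond would make the cyclic transition state easier to reach. The forecaster expected the isopropyl group to raise the basicity of O8 slightly. It expected the cyanomethyl group to make H3 a little more acidic. The barrier should then land somewhat below that of a sulfoxide elimination. The forecaster thought a strong oxygen-hydrogen bond would be offset by a weak carbon-sulfur pi bond. It expected a high-energy thiocarbonyl product. It reasoned that splitting one molecule into two fragments with no solvent would also push the energy up. The forecaster concluded that the step would be uphill in electronic energy.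

The first thing a chemist asks is how high the climb is. Here unless something else is named, an energy here is an electronic energy at ωB97M-V/def2-TZVP on geometries from B3LYP-D3(BJ)/def2-SVP in the gas phase and a barrier is counted from the reactant at its lowest located minimum. The calculation gives the step a barrier of 26.0 kcal/mol above the reactant at its lowest located minimum, in electronic energy at ωB97M-V/def2-TZVP//B3LYP-D3(BJ)/def2-SVP in the gas phase. Concerning the barrier, the blind forecast of 28.0 kcal/mol for the barrier in electronic energy above the reactant at its lowest located minimum at ωB97M-V/def2-TZVP//B3LYP-D3(BJ)/def2-SVP in the gas phase lies 2.0 kcal/mol over the calculated value and counts as a hit.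

That figure is bare electronic energy, and the other kinds of energy come next. Counting vibrations at their zero point brings a barrier of 22.5 kcal/mol above the reactant at its lowest located minimum, in electronic energy with zero-point energy at ωB97M-V/def2-TZVP//B3LYP-D3(BJ)/def2-SVP in the gas phase. Thermal terms bring a barrier of 22.3 kcal/mol above the reactant at its lowest located minimum, in enthalpy at ωB97M-V/def2-TZVP//B3LYP-D3(BJ)/def2-SVP in the gas phase. Moving on to free energy, the step shows a barrier of 22.5 kcal/mol above the reactant at its lowest located minimum, in free energy (harmonic, 1 atm) at ωB97M-V/def2-TZVP//B3LYP-D3(BJ)/def2-SVP in the gas phase. Treating the low modes differently gives a barrier of 22.5 kcal/mol above the reactant at its lowest located minimum, in free energy (low modes after Grimme, 1 atm) at ωB97M-V/def2-TZVP//B3LYP-D3(BJ)/def2-SVP in the gas phase. The standard state of a free energy for a dissolved species is the reference concentration at which that species is counted, in place of a reference pressure for a gas. Switching to that reference gives a barrier of 22.5 kcal/mol above the reactant at its lowest located minimum, in free energy (harmonic, 1 M) at ωB97M-V/def2-TZVP//B3LYP-D3(BJ)/def2-SVP in the gas phase. Both changes at once give a barrier of 22.5 kcal/mol above the reactant at its lowest located minimum, in free energy (low modes after Grimme, 1 M) at ωB97M-V/def2-TZVP//B3LYP-D3(BJ)/def2-SVP in the gas phase. The barrier, counted from the reactant at its lowest located minimum, falls by 3.5 kcal/mol when free energy (harmonic, 1 M) takes the place of electronic energy at B3LYP-D3(BJ)/def2-SVP in the gas phase.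

Next, keep the structures and swap the method. With the same geometries, the barrier in electronic energy above the reactant at its lowest located minimum in the gas phase, always with the saddle point and the minima on both sides as optimised at B3LYP-D3(BJ)/def2-SVP, comes to 17.3 kcal/mol at B3LYP-D3(BJ)/def2-SVP, 19.2 kcal/mol at B3LYP/6-31G(d), 24.2 kcal/mol at M06-2X/def2-TZVP, 21.1 kcal/mol at ωB97X-D/6-311+G(d,p) and 26.0 kcal/mol at ωB97M-V/def2-TZVP. Now the shifts, one method at a time. Going from B3LYP-D3(BJ)/def2-SVP to B3LYP/6-31G(d)//B3LYP-D3(BJ)/def2-SVP, in electronic energy in the gas phase, raises the barrier, counted from the reactant at its lowest located minimum, by 1.9 kcal/mol. Going from B3LYP-D3(BJ)/def2-SVP to ωB97X-D/6-311+G(d,p)//B3LYP-D3(BJ)/def2-SVP, in electronic energy in the gas phase, raises the barrier, counted from the reactant at its lowest located minimum, by 3.8 kcal/mol. Going from B3LYP-D3(BJ)/def2-SVP to M06-2X/def2-TZVP//B3LYP-D3(BJ)/def2-SVP, in electronic energy in the gas phase, raises the barrier, counted from the reactant at its lowest located minimum, by 6.9 kcal/mol.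

Solvent comes last, first a polar medium and then a nonpolar one. Going from the gas phase to a conductor-like polarizable continuum model of acetonitrile at B3LYP-D3(BJ)/def2-SVP, in electronic energy, raises the barrier, counted from the reactant at its lowest located minimum, by 1.5 kcal/mol. Going from the gas phase to the SMD (solvation model based on density) continuum model of acetonitrile at B3LYP-D3(BJ)/def2-SVP, in electronic energy, moves the barrier, counted from the reactant at its lowest located minimum, by 0.8 kcal/mol: the two values count as about the same. Going from the gas phase to a conductor-like polarizable continuum model of toluene at B3LYP-D3(BJ)/def2-SVP, in electronic energy, moves the barrier, counted from the reactant at its lowest located minimum, by 0.7 kcal/mol: the two values count as about the same. Going from the gas phase to the SMD (solvation model based on density) continuum model of toluene at B3LYP-D3(BJ)/def2-SVP, in electronic energy, moves the barrier, counted from the reactant at its lowest located minimum, by 0.1 kcal/mol: the two values count as about the same.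

That leaves where the step leads. The path ends with a 21.1 kcal/mol reaction energy between the minima at the two ends of the path, in electronic energy at ωB97M-V/def2-TZVP//B3LYP-D3(BJ)/def2-SVP in the gas phase. The geometry's own level gives an 11.8 kcal/mol reaction energy between the minima at the two ends of the path, in electronic energy at B3LYP-D3(BJ)/def2-SVP in the gas phase. The two products, once apart, show a 23.0 kcal/mol reaction energy between the separate, relaxed molecules of the two sides, in electronic energy at ωB97M-V/def2-TZVP//B3LYP-D3(BJ)/def2-SVP in the gas phase. The blind forecast of 12.0 kcal/mol for the reaction energy in electronic energy between the separate, relaxed molecules of the two sides at ωB97M-V/def2-TZVP//B3LYP-D3(BJ)/def2-SVP in the gas phase lies 11.0 kcal/mol under the calculated value.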